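Bonds to make and break in `C[N:9]([SiH3:2])[C:6](OCc1ccccc1)=[O:7]>>C/[N:9]=[C:6](\OCc1ccccc1)[O:7][SiH3:2]`: one to make, Si2-O7, and one to break, Si2-N9. Two further bonds change order as drawn: N9-C6 rises to a double bond and C6-O7 drops to a single bond.

Left side, atom by atom: N9 carries the methyl group, the silyl group and C6, and C6 carries N9, the carbonyl oxygen O7 and the benzyloxy oxygen, so this is a carbamate with silicon on its nitrogen. Right side: N9 holds the methyl group and C6 alone, O7 holds C6 and Si2, and C6 has the same three neighbours as on the left. Silicon has four neighbours on both sides: its three hydrogens and N9 on the left, its three hydrogens and O7 on the right. So the silyl group travels from one end of the N9-C6-O7 chain to the other. Nothing else is touched: the methyl group, the benzyloxy oxygen, its methylene and the six-membered phenyl ring keep every bond they have. Neither side carries a formal charge, and each side is a single molecule. The drawn product also has a defined geometry at its double bond: the methyl group on N9 and O7 stand on opposite sides of N9-C6, which puts the methyl group and the benzyloxy oxygen on the same side.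

How high is the pass that carries Si2 across from N9 to O7?

Energies are electronic, at B3LYP-D3(BJ)/def2-SVP; the barrier is counted from the minimum at the reactant end of the path; each number in a solvent rests on single points at the gas-phase geometries and is set against the gas phase; 0.5 kcal/mol or less counts as about the same. The calculation gives this transfer a barrier of 19.7 kcal/mol in the gas phase. Si2 is the one atom in this step that trades one bonding partner for another, N9 for O7. With the conductor-like model, acetonitrile raises the barrier by 0.2 kcal/mol; toluene raises it by 0.1 kcal/mol: both count as about the same as in the gas phase. With SMD, acetonitrile lowers the barrier by 0.2 kcal/mol; toluene leaves it unchanged to the tenth of a kcal/mol: both count as about the same as in the gas phase. Which of the two continuum models is used, the conductor-like one or SMD, moves the barrier by no more than 0.5 kcal/mol for either solvent. The charges are IAO charges. The labelled atoms are Si2, the silicon of the silyl group; N9, the nitrogen bearing the methyl group; C6, the carbonyl carbon of the reactant; and O7, the carbonyl oxygen of the reactant; at them Si2-O7 forms, Si2-N9 breaks, N9-C6 rises to a double bond and C6-O7 drops to a single bond. The labelled atoms bear about as much charge, whatever its sign, at the transition state as at the reactant end of the path. Of every 100 steps computed alike whose labelled atoms bear about as much charge, signs aside, at the transition state, acetonitrile in the conductor-like model lowers the barrier in 47, leaves it about the same in 35 and raises it in 18: this step is one of the 35 with about the same barrier; in SMD acetonitrile leaves this step's barrier about the same.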